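`FC(F)(F)[C:4]([CH:8]=[CH2:5])=[CH2:6].O=C1C=CC(=O)[CH:2]=[C:7]1Br`

The ring in which the bonds change runs C5, C7, C2, C6, C4, C8 and back to C5: six reacting atoms, and we are looking at the endo transition state. Let us put the two molecules on the board. The diene `[CH2:5]=[CH:8][C:4](=[CH2:6])C(F)(F)F` supplies C6, C4, C8 and C5, with the trifluoromethyl group on C4. Its partner `O=C1C=CC(=O)[C:7](Br)=[CH:2]1` supplies C2 and C7, with the bromine on C7. C5-C7 is a new bond, and C6-C2 is a new bond. C8-C4 rises to a double bond. C5-C8 drops to a single bond, C4-C6 drops to a single bond, and C7-C2 drops to a single bond.

As drawn, from left to right, this step is a Diels-Alder reaction.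

How high is the saddle point of this step? And when we say "the barrier", which kind of energy do we mean, and counted from where? We need a convention before we write down anything: unless something else is named, an energy here is an electronic energy at ωB97M-V/def2-TZVP on geometries from B3LYP-D3(BJ)/def2-SVP in the gas phase, and a barrier is counted from the separated molecules. On that convention, the calculation gives this step a 13.9 kcal/mol barrier in electronic energy above the separated molecules at ωB97M-V/def2-TZVP//B3LYP-D3(BJ)/def2-SVP in the gas phase.

Now let us walk through the kinds of energy, keeping the same zero. Next on the board goes a 15.2 kcal/mol barrier in electronic energy with zero-point energy above the separated molecules at ωB97M-V/def2-TZVP//B3LYP-D3(BJ)/def2-SVP in the gas phase. The enthalpy of activation is the enthalpy of the transition state minus that of the starting point, with zero-point, thermal and pressure-volume terms included beside the electronic energy. For our step we write a 14.6 kcal/mol barrier in enthalpy above the separated molecules at ωB97M-V/def2-TZVP//B3LYP-D3(BJ)/def2-SVP in the gas phase. Free energy comes next, and the harmonic treatment yields a 28.9 kcal/mol barrier in free energy (harmonic, 1 atm) above the separated molecules at ωB97M-V/def2-TZVP//B3LYP-D3(BJ)/def2-SVP in the gas phase. What about the low modes? Treating them after Grimme, we have a 29.9 kcal/mol barrier in free energy (low modes after Grimme, 1 atm) above the separated molecules at ωB97M-V/def2-TZVP//B3LYP-D3(BJ)/def2-SVP in the gas phase. And the standard state? The harmonic entry becomes a 27.0 kcal/mol barrier in free energy (harmonic, 1 M) above the separated molecules at ωB97M-V/def2-TZVP//B3LYP-D3(BJ)/def2-SVP in the gas phase. Its partner entry reads as a 28.0 kcal/mol barrier in free energy (low modes after Grimme, 1 M) above the separated molecules at ωB97M-V/def2-TZVP//B3LYP-D3(BJ)/def2-SVP in the gas phase.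

All of those count from the separated molecules. Is there a second zero for the board? The calculation has a 19.4 kcal/mol barrier in electronic energy above the complex of the two partners at ωB97M-V/def2-TZVP//B3LYP-D3(BJ)/def2-SVP in the gas phase. Beside it we can place a 21.8 kcal/mol barrier in free energy (low modes after Grimme, 1 atm) above the complex of the two partners at ωB97M-V/def2-TZVP//B3LYP-D3(BJ)/def2-SVP in the gas phase. How far apart do the two zeros lie? Counted from the complex of the two partners the barrier in electronic energy at B3LYP-D3(BJ)/def2-SVP in the gas phase is 8.0 kcal/mol higher than counted from the separated molecules. Keep basis-set superposition in mind: with a double-zeta basis, partners that sit close use each other's basis functions, so the complex and the saddle point both come out a few kcal/mol too low relative to the separated molecules.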